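In `Fc1cc(F)cc([C:3]#[N+:5][S-:4])c1.CS[CH:2]=[CH2:7]>>CS[C@@H:2]1[C:3](c2cc(F)cc(F)c2)=[N:5][S:4][CH2:7]1`, two bonds have to be made, C3-C2 and S4-C7, and no bond has to be broken outright. The step drawn here, read from left to right, is a 1,3-dipolar cycloaddition of a nitrile sulfide to an alkene. The molecule on the left is built on a chain of three atoms: C3, N5 and S4. C3 is triply bonded to N5, N5 is singly bonded to S4, and as drawn N5 carries a formal positive charge and S4 a formal negative charge. C3 bears the one substituent of this chain, a benzene ring with two fluorine atoms, both meta to C3. The partner is methyl vinyl sulfide, an alkene whose double bond runs between C2 and C7. C2 carries one hydrogen and a methylthio group; C7 is a methylene end with two hydrogens. The new bond C3-C2 joins the chain carbon that bears the aryl group to the alkene carbon that bears the methylthio group. The new bond S4-C7 joins the other end of the chain, the negatively charged sulfur, to the methylene end. C3-N5 drops to a double bond, and C2-C7 drops to a single bond. N5 gains no bond to either alkene carbon and remains between C3 and S4. The product holds a new five-membered ring made of C2, C3, N5, S4 and C7, with a carbon-nitrogen double bond inside it. In this ring C2 is a stereocentre bearing hydrogen and the methylthio group, C3 bears the aryl group, S4 is a neutral sulfur joined to N5 and C7, and C7 is a ring methylene. The formal charges of the left-hand molecule are gone. Both barriers count from the separated molecules, at B3LYP-D3(BJ)/def2-SVP, with geometries and harmonic frequencies of that level, as ideal gases at 298.15 K and 1 atm each; in this class two molecules meet at the saddle point. From electronic to Gibbs free energy a barrier adds three changes: zero-point energy, thermal enthalpy, and entropy times minus the temperature. In electronic energy 5.4 kcal/mol, in free energy 18.9 kcal/mol: this reaction's correction comes to +13.5 kcal/mol. By itself the entropy term is +13.0 kcal/mol: two molecules that moved freely are one unit at the saddle point, and that motion is now vibration. 491 reactions of the class are counted: their median correction is +13.3 kcal/mol, and four of five run from +12.2 kcal/mol to +14.8 kcal/mol; here it lies inside that range. For a further reaction of the class: its electronic barrier plus 13.3 kcal/mol, margin 1.5 kcal/mol: enough in at least four of five counted reactions. This reaction's own sum, 18.7 kcal/mol, misses the computed 18.9 kcal/mol by 0.2 kcal/mol: inside the margin.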